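Which groups sit on the reacting atoms? In `CS/[CH:2]=[CH:8]/[CH:9]=[CH2:6].C1COC([CH:4]=[O:7])O1>>CS[C@@H:2]1[CH:8]=[CH:9][CH2:6][O:7][C@@H:4]1C1OCCO1`, a methylthio group sits on C2, one end of the four-carbon chain C2, C8, C9, C6, and the other end, C6, is a bare methylene. A dioxolane ring sits on C4, the aldehyde carbon, whose oxygen is O7. As drawn, from left to right, this step is a hetero-Diels-Alder reaction of a diene with a heterodienophile. Read off the drawing, C2-C4 and C6-O7 are the two new bonds. C4-O7, C2-C8 and C9-C6 each drop to a single bond, and C8-C9 rises to a double bond.

What has to be known next is how high the climb is, and where the step ends. From the structures alone one would expect the aldehyde to be only a moderate partner in the gas phase. The forecaster reasoned that the pairing would have limited polarization. It expected a barrier well above that of a typical activated all-carbon cycloaddition. The forecaster reasoned that the thioether would lower it somewhat. The end point should also be less exothermic than in an all-carbon case. The forecaster reasoned that a strong carbon-oxygen double bond, along with both double bonds of the diene, would be traded for two single bonds and one new carbon-carbon double bond. It expected the reaction to run moderately downhill.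

Now for a number. Here the level is ωB97M-V/def2-TZVP//B3LYP-D3(BJ)/def2-SVP in the gas phase, energies are told in electronic energy and a barrier is measured from the separated molecules, save where something else is named. The calculation finds a 20.5 kcal/mol barrier in electronic energy above the separated molecules at ωB97M-V/def2-TZVP//B3LYP-D3(BJ)/def2-SVP in the gas phase. The blind forecast of 22.0 kcal/mol for the barrier in electronic energy above the separated molecules at ωB97M-V/def2-TZVP//B3LYP-D3(BJ)/def2-SVP in the gas phase turned out 1.5 kcal/mol too high, which counts as a hit.

Is the bare electronic energy the whole answer? Zero-point energy is the vibrational energy that a molecule retains even in its lowest state. With that term in, the saddle point stands at a 23.4 kcal/mol barrier in electronic energy with zero-point energy above the separated molecules at ωB97M-V/def2-TZVP//B3LYP-D3(BJ)/def2-SVP in the gas phase. Enthalpy is the next kind to ask about, and it brings a 22.0 kcal/mol barrier in enthalpy above the separated molecules at ωB97M-V/def2-TZVP//B3LYP-D3(BJ)/def2-SVP in the gas phase. What about free energy? Here the saddle point stands at a 38.7 kcal/mol barrier in free energy (harmonic, 1 atm) above the separated molecules at ωB97M-V/def2-TZVP//B3LYP-D3(BJ)/def2-SVP in the gas phase. Going from electronic energy to free energy (harmonic, 1 atm) at B3LYP-D3(BJ)/def2-SVP in the gas phase raises the barrier, counted from the separated molecules, by 18.2 kcal/mol. Does the handling of the low modes change that answer? Their treatment brings a 38.6 kcal/mol barrier in free energy (low modes after Grimme, 1 atm) above the separated molecules at ωB97M-V/def2-TZVP//B3LYP-D3(BJ)/def2-SVP in the gas phase. And the standard state? Changing it brings a 36.8 kcal/mol barrier in free energy (harmonic, 1 M) above the separated molecules at ωB97M-V/def2-TZVP//B3LYP-D3(BJ)/def2-SVP in the gas phase. The same change with the low modes treated brings a 36.7 kcal/mol barrier in free energy (low modes after Grimme, 1 M) above the separated molecules at ωB97M-V/def2-TZVP//B3LYP-D3(BJ)/def2-SVP in the gas phase.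

Where does the step lead? The separated molecules give a -29.5 kcal/mol reaction energy in electronic energy between the separate, relaxed molecules of the two sides at ωB97M-V/def2-TZVP//B3LYP-D3(BJ)/def2-SVP in the gas phase. The blind forecast of -16.0 kcal/mol for the reaction energy in electronic energy between the separate, relaxed molecules of the two sides at ωB97M-V/def2-TZVP//B3LYP-D3(BJ)/def2-SVP in the gas phase turned out 13.5 kcal/mol too high. The path's minima show a -17.0 kcal/mol reaction energy in electronic energy between the minima at the two ends of the path at ωB97M-V/def2-TZVP//B3LYP-D3(BJ)/def2-SVP in the gas phase. The same minima show a -14.6 kcal/mol reaction energy in electronic energy between the minima at the two ends of the path at B3LYP-D3(BJ)/def2-SVP in the gas phase.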